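`C[Si](C)(C)[C@H:1]1[CH:6]=[C:4](C(F)(F)F)[O:3]1>>C[Si](C)(C)/[CH:1]=[CH:6]/[C:4](C(F)(F)F)=[O:3]`

`COC(=O)c1ccc([C@H:1]2[CH:6]=[C:4](C(F)(F)F)[O:3]2)cc1>>COC(=O)c1ccc(/[CH:1]=[CH:6]/[C:4](C(F)(F)F)=[O:3])cc1`

The pair shown is made of two reactions of a single class: from left to right as drawn, a four-electron ring opening of a 2H-oxete each time.

One change separates the two: the group on C1, a trimethylsilyl group in the trimethylsilyl member and a 4-(methoxycarbonyl)phenyl group in the 4-(methoxycarbonyl)phenyl member. Left-hand side: each reactant is a four-membered ring with one oxygen atom in it. Round the ring the atoms run C1, C6, C4, O3, and back to C1. C4 and C6 share the ring's double bond, C4 carries the trifluoromethyl group, and C1 carries one hydrogen and the varied group and is drawn as a stereocentre. Right-hand side: each product is an open chain, with the varied group at one end and a trifluoromethyl ketone at the other. The bond changes are the same for both members. O3-C1 breaks. C6-C1 rises to a double bond, drawn trans, with the varied group and C4 on opposite sides of it. O3-C4 rises to a double bond, which makes O3 the ketone oxygen. C4-C6 drops to a single bond. C1 is a stereocentre on the left-hand side only. Now the position of the group, which is the same on both sides of each reaction. In the trimethylsilyl member, silicon is bonded directly to C1, an atom whose bonds change. In the 4-(methoxycarbonyl)phenyl member, a benzene ring carbon is bonded directly to C1, and the ester group stands further off, para to C1 on that ring.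

The reaction energies compared are electronic ones, for the gas phase; a reaction energy is, for both members, the difference between the reactant and the product, each at its lowest located minimum, left-hand side subtracted from right-hand side; which member has the lower, that is the more negative, reaction energy is said only for differences above 1.0 kcal/mol; at neither level is a structure relaxed again: reactants and products stand as optimised at B3LYP-D3(BJ)/def2-SVP.

For the reaction energy at M06-2X/def2-TZVP the calculation returns -24.7 kcal/mol for the trimethylsilyl member and -27.8 kcal/mol for the 4-(methoxycarbonyl)phenyl member, so that the 4-(methoxycarbonyl)phenyl member lies 3.1 kcal/mol lower.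

At ωB97M-V/def2-TZVP the reaction energy of the trimethylsilyl member is -25.1 kcal/mol and that of the 4-(methoxycarbonyl)phenyl member -27.2 kcal/mol; the two differ by 2.1 kcal/mol, with the 4-(methoxycarbonyl)phenyl member the lower.

The difference, the 4-(methoxycarbonyl)phenyl member's reaction energy less the trimethylsilyl member's, is what a formal exchange would cost or give: the 4-(methoxycarbonyl)phenyl member's reaction forwards together with the trimethylsilyl member's backwards.

The step from M06-2X/def2-TZVP to ωB97M-V/def2-TZVP changes the reaction energy of the trimethylsilyl member by -0.4 kcal/mol and that of the 4-(methoxycarbonyl)phenyl member by +0.6 kcal/mol; that takes the difference from -3.1 kcal/mol to -2.1 kcal/mol: a change of 1.0 kcal/mol.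

For this class the count runs over 368 pairs, which draw on 264 reactions: the median sizes are 0.3 kcal/mol for the shift of a reaction energy and 0.4 kcal/mol for the change of a difference; in eight pairs out of ten the change stays at 0.8 kcal/mol or less; 296 pairs can be ranked at M06-2X/def2-TZVP, and at ωB97M-V/def2-TZVP the ranking is unchanged in 280, reversed in none and lost, as too close, in 16; this pair was itself counted.

If the pair is a new one of this class, take the difference at ωB97M-V/def2-TZVP to be its value at M06-2X/def2-TZVP: within 0.8 kcal/mol of that value eight times out of ten; the lower member stays the lower in 280 of 296 pairs that can be ranked; single reaction energies are shifted no more than differences in this class: 0.3 kcal/mol against 0.4 kcal/mol in the median; the 0.8 kcal/mol reflects how the differences scatter, not how accurate either level is.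

This pair: a change of 1.0 kcal/mol in the difference, outside the 0.8 kcal/mol that covers eight pairs in ten; and the 4-(methoxycarbonyl)phenyl member keeps the lower reaction energy from M06-2X/def2-TZVP to ωB97M-V/def2-TZVP.

How often such an estimate holds was counted on some computed cases of the class; for further cases it may hold less often.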